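`CO/[CH:3]=[CH:8]/[CH:2]=[CH2:1].C=C[CH:9]=[O:6]`

The ring of atoms in which the bonds change has six members: C1, C2, C8 and C3 from one molecule, C9 and O6 from the other, all labelled in the reaction as drawn, `CO/[CH:3]=[CH:8]/[CH:2]=[CH2:1].C=C[CH:9]=[O:6]>>C=C[C@H:9]1[C@H:3](OC)[CH:8]=[CH:2][CH2:1][O:6]1`.

The step drawn here, read from left to right, is a hetero-Diels-Alder reaction of a diene with a heterodienophile.

What are the two molecules on the left? The diene is `[CH2:1]=[CH:2]/[CH:8]=[CH:3]/OC`, an open chain of four carbons, C3, C8, C2 and C1, with double bonds drawn at C3-C8 and C2-C1. C1 is its methylene end, and C3, the other end, carries a methoxy group. The heterodienophile is `C=C[CH:9]=[O:6]`, an aldehyde: C9 is its carbonyl carbon, O6 its oxygen, and a vinyl group stands on C9.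

What stands on the right? The product is one molecule, `C=C[C@@H:9]1[O:6][CH2:1][CH:2]=[CH:8][C@H:3]1OC`, a six-membered ring holding one oxygen atom, O6, and one carbon-carbon double bond. C3 and C9 are drawn as adjacent stereocentres in that ring.

Which bonds are new, and which are gone? C3-C9 forms, joining the methoxy-bearing end of the diene to the carbonyl carbon. C1-O6 forms, joining the methylene end to the oxygen. C3-C8 drops to a single bond. C2-C1 drops to a single bond. C9-O6 drops to a single bond. C8-C2, drawn single on the left, rises to a double bond.

The class is one in which two molecules become one; a single level serves throughout, B3LYP-D3(BJ)/def2-SVP in the gas phase, for geometries and harmonic frequencies too; the two reaction energies told here are taken between the separate, relaxed molecules of the two sides, as the product side's energy less the reactant side's.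

This step's reaction energy: -14.9 kcal/mol in electronic energy, -10.7 kcal/mol with zero-point energy; the correction is +4.2 kcal/mol.

Zero-point energy is what vibrations hold even at absolute zero; where two molecules join, part of their translation and rotation turns into new vibrations, which add to the product side's zero-point energy.

Over all 22,029 computed steps in which two molecules become one, whatever their class, none larger than 28 non-hydrogen atoms, the correction has a median of +4.5 kcal/mol, and four in five lie between +3.4 kcal/mol and +5.6 kcal/mol; for a step whose class is not counted, that gives: electronic reaction energy plus 4.5 kcal/mol, margin 1.1 kcal/mol. That margin comes from the classes counted, most of them cycloadditions, and holds less often outside them.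

For the 648 steps counted in this class alone the correction has a median of +5.0 kcal/mol and spans +3.4 kcal/mol to +5.7 kcal/mol in four cases of five; this step's own correction lies inside that range.

On a further step of the class the estimate of the reaction energy with zero-point energy is its electronic reaction energy plus 5.0 kcal/mol, give or take 1.6 kcal/mol, that range's farthest reach from its median; it is the correction's spread that the margin measures: how accurate the reaction energy is at this level is another matter.

Here the rule by the count of molecules yields -10.4 kcal/mol and the calculation -10.7 kcal/mol: a gap of 0.3 kcal/mol, inside that rule's margin of 1.1 kcal/mol.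

By the class's median, -14.9 kcal/mol plus 5.0 kcal/mol, the estimate for this step is -9.9 kcal/mol: a gap of 0.8 kcal/mol to the computed -10.7 kcal/mol, inside the class's margin of 1.6 kcal/mol; of the two the rule by the count of molecules lands nearer.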